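The question is which bonds change in this step, and what its barrier says for a next step of its class. As drawn, the step is `c1cc(/[CH:6]=[CH:3]/[CH2:9][N:4]=[N+:5]=[N-:8])ccn1>>c1cc([C@@H:6]([N:8]=[N+:5]=[N-:4])[CH:3]=[CH2:9])ccn1`: a pyridine ring and a hydrogen sit on C6, a hydrogen sits on C3, and the azide group sits on the methylene carbon C9. As drawn, from left to right, this step is a [3,3]-sigmatropic shift of an allylic azide (Winstein rearrangement). The three carbons C6, C3 and C9 form the allylic unit of the reactant, with C6 and C3 joined by a double bond drawn trans, and C9 joined by single bonds to C3 and to N4. The pyridine ring is attached to C6 through its carbon opposite the ring nitrogen, and none of its bonds is among those that change. The azide group is a chain of three nitrogens: N4 on carbon, N5 in the centre with a formal positive charge, and N8 at the free end with a formal negative charge. C6 and C9 are the two ends of the allylic unit, and N8 and N4 are the two ends of the chain. The bond N4-C9 breaks and the new bond N8-C6 forms, in the same step. C3-C6 drops to a single bond and C9-C3 rises to a double bond. The bonds N8-N5 and N5-N4 are drawn double on both sides. In the product, C6 is a stereocentre, drawn with one configuration, and bears the azide group through N8 beside its hydrogen, the pyridine ring and a vinyl group; C9 is a terminal methylene, and N4 is the free end of the chain with the formal negative charge. Geometries from B3LYP-D3(BJ)/def2-SVP; on them electronic energies in the gas phase, barriers from the reactant at its lowest located minimum. From B3LYP-D3(BJ)/def2-SVP to B3LYP-D3(BJ)/def2-TZVP this step's barrier goes from 26.0 kcal/mol to 23.6 kcal/mol: by -2.4 kcal/mol. Of its class 46 steps are computed alike: for them that move has a median of -2.2 kcal/mol, and eight of ten lie between -2.6 kcal/mol and -1.6 kcal/mol: this step lies inside that span. In eight of ten or more of these steps the class's median, added to the barrier at B3LYP-D3(BJ)/def2-SVP, gave the barrier at B3LYP-D3(BJ)/def2-TZVP to within 0.6 kcal/mol: on a next step of the class computed alike allow for that much. This step's own sum, 23.8 kcal/mol, misses its barrier at B3LYP-D3(BJ)/def2-TZVP by 0.2 kcal/mol: within the allowance; taken as it is, the barrier at B3LYP-D3(BJ)/def2-SVP misses that at B3LYP-D3(BJ)/def2-TZVP by 2.4 kcal/mol; this step is itself among the 46 steps counted.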